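`CS[C:3](=[S:9])[O:7][c:4]1ccc(-c2ccccc2Cl)cc1`

The bonds to be made and broken carry the labels C4-S9 and C4-O7 in the reaction as drawn: `CS[C:3](=[S:9])[O:7][c:4]1ccc(-c2ccccc2Cl)cc1>>CS[C:3]([S:9][c:4]1ccc(-c2ccccc2Cl)cc1)=[O:7]`. The step drawn here, read from left to right, is a 1,3 shift of an aryl group from oxygen to sulfur in O-aryl thiono compounds.

The reactant is a dithiocarbonate. Its central carbon, C3, has three neighbours: S9 through a double bond, O7 through a single bond, and the sulfur of a methylsulfanyl group through a single bond. O7 links C3 to C4, a carbon of a benzene ring that bears no hydrogen, and each of the two ring carbons beside C4 bears one hydrogen. The ring carbon opposite C4 carries a second benzene ring, and in that outer ring a carbon next to the link between the rings bears a chlorine atom.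

The product is an isomer of the reactant and also a dithiocarbonate. Here C3 holds O7 through a double bond, S9 through a single bond, and the methylsulfanyl sulfur through a single bond. S9 links C3 to C4, so C3 bears two sulfur atoms, one with a methyl group and one with the aryl group, and O7 is bound to C3 alone.

On the product side, C4-S9 is the new bond, and C4-O7 is lost. In the same step, O7-C3 rises to a double bond and C3-S9 drops to a single bond. Outside its ring, C4 has oxygen as its neighbour in the reactant and sulfur in the product.

A reaction energy is the difference between the reactant and the product, each at its lowest located minimum; the geometries come from B3LYP-D3(BJ)/def2-SVP and stay the same at both levels; the energies are electronic, in the gas phase. At B3LYP-D3(BJ)/def2-SVP this step's reaction energy is -13.5 kcal/mol; at B3LYP-D3(BJ)/def2-TZVP it is -15.9 kcal/mol; that is a shift of -2.4 kcal/mol. Over 253 counted steps of this class, the same change of level shifts the reaction energy by -2.4 kcal/mol in the median, by -2.9 kcal/mol to -2.2 kcal/mol in eight of ten; this step is among those counted and lies inside that span. Given a further step of the class, the class's rule gives that step's reaction energy at B3LYP-D3(BJ)/def2-TZVP as the one at B3LYP-D3(BJ)/def2-SVP less 2.4 kcal/mol; 0.5 kcal/mol is the margin, as far as that span reaches from the median; such a margin covers the move from one level to the other and says nothing of the error left at the second. Worked on this step, -13.5 kcal/mol less 2.4 kcal/mol makes -15.9 kcal/mol: the value at B3LYP-D3(BJ)/def2-TZVP, to the tenth; if the 2.4 kcal/mol is left out, the gap comes to 2.4 kcal/mol.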